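`CC(C)[C:6]([C:4]1=[C:2]([CH3:7])CCC1)=[O:9]>>CC(C)/[C:6](=[C:4]1\CCC[C:2]1=[CH2:7])[OH:9]`

`c1cncc([C:6]([C:4]2=[C:2]([CH3:7])CCC2)=[O:9])c1>>c1cncc(/[C:6](=[C:4]2\CCC[C:2]2=[CH2:7])[OH:9])c1`

One class holds both reactions shown: taken from left to right as drawn, either one is a [1,5] sigmatropic shift of hydrogen from a methyl group, cis to the carbonyl group, to the oxygen of an enone or enal, giving a dienol.

The single change between the two: the group on C6, an isopropyl group in the isopropyl member and a 3-pyridyl group in the 3-pyridyl member. The atom labels and bond changes go for both members.

Left-hand side: a five-membered carbon ring with the double bond C2-C4 in it. C2 carries the methyl carbon C7, which holds H7. C4 carries the carbonyl carbon C6, double-bonded to O9.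

Right-hand side: the dienol. C7 is now a methylene end on C2, C6 is joined to the ring carbon C4 by a double bond, and O9 is a hydroxyl oxygen on C6, holding the former H7.

Bond by bond: H7-O9 forms, and H7-C7 breaks. C7-C2 rises to a double bond. C4-C6 rises to a double bond. C2-C4 drops to a single bond. C6-O9 drops to a single bond.

Note for later: the changed group sits on C6 on both sides, directly on an atom whose bonds change. C4 and O9 are next to it; C2, C7 and H7 stand further off. In the 3-pyridyl member the group is attached through a ring carbon, with one ring carbon between that atom and the ring nitrogen.

Only the medium changes; the reaction energies stay electronic and at B3LYP-D3(BJ)/def2-SVP; either member's reaction energy is a difference between the reactant and the product, each at its lowest located minimum: right-hand side less left-hand side; which member has the lower, that is the more negative, reaction energy is said only for differences above 1.0 kcal/mol; structures are not part of the comparison: reactants and products are the gas-phase ones in both media.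

In the gas phase the isopropyl member shows a reaction energy of 13.4 kcal/mol, the 3-pyridyl member one of 11.3 kcal/mol; the two differ by 2.1 kcal/mol, with the 3-pyridyl member the lower.

The isopropyl member's reaction energy in a conductor-like polarizable continuum model of acetonitrile amounts to 14.6 kcal/mol, the 3-pyridyl member's to 12.2 kcal/mol: the 3-pyridyl member is lower in reaction energy by 2.4 kcal/mol.

Subtracting the isopropyl member's reaction energy from the 3-pyridyl member's gives the energy of a formal exchange: the 3-pyridyl member's reaction forwards, the isopropyl member's backwards.

The isopropyl member's reaction energy shifts by +1.2 kcal/mol between the gas phase and the conductor-like model of acetonitrile; the 3-pyridyl member's shifts by +0.9 kcal/mol; the difference was -2.1 kcal/mol and becomes -2.4 kcal/mol: a change of 0.3 kcal/mol.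

For 148 counted pairs from 120 reactions of the class, this change of medium shifts a reaction energy by 1.1 kcal/mol and the difference within a pair by 0.3 kcal/mol, median sizes; in eight pairs out of ten the difference changes by at most 0.7 kcal/mol; of 89 pairs with a lower member in the gas phase, that member is still the lower in the conductor-like model of acetonitrile in 85, the other one in none, and the call is too close in 4; this pair was itself counted for the class.

In the case of one more pair from this class, the difference in the gas phase serves as the estimate in the conductor-like model of acetonitrile, to within 0.7 kcal/mol eight times out of ten; in 85 of the 89 ranked pairs the lower member stays the same; single reaction energies are shifted at least twice as much, 1.1 kcal/mol against 0.3 kcal/mol in the median; the accuracy of the continuum model is not what these counts test.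

Carried over unchanged, this pair's difference would be off by 0.3 kcal/mol, within the 0.7 kcal/mol allowed; and the 3-pyridyl member keeps the lower reaction energy from the gas phase to the conductor-like model of acetonitrile.

How often such an estimate holds was counted on some computed cases of the class; for further cases it may hold less often.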